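The two reactions share `[CH2:7]=[CH:9]C=O`, which carries an aldehyde group on C9, and differ in one group on the other molecule. In `[CH2:1]=[CH:6]/[CH:3]=[CH:5]\Cl` a chlorine atom stands on C5; in `[CH2:1]=[CH:6]/[CH:3]=[CH:5]\C#N` a cyano group stands on that same carbon. C5 is one end of the diene, and C1, a methylene end, is the other. C5-C7 and C1-C9 are the two bonds that form, closing a six-membered ring. Along the diene, C6-C3 rises to a double bond, while C1-C6 and C3-C5 each drop to a single bond, as does C7-C9 in the dienophile. The varied group stands on an atom that gains a bond, and the aldehyde group stands on another. Each member is followed through an exo transition state, in which the aldehyde's carbonyl group lies s-cis to the C7-C9 double bond and the reacting atoms form a ring of six atoms.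

The forecaster reasoned that the aldehyde group would make this a normal-demand pairing, with the diene giving up electron density. It reasoned that the chloro group would withdraw through its bonds and give back through its lone pairs, leaving the diene a reasonable electron donor. The cyano group was expected to lower the frontier orbitals of the diene and shrink their match with the dienophile. The forecaster thought the cyano diene would also give up more stabilisation as C5 changed hybridization. It expected the chloro member to have the lower barrier and the cyano member to lie above it by a definite gap.

Barriers are counted from the separated molecules; unless something else is named they are given in electronic energy, in the gas phase, at ωB97M-V/def2-TZVP//B3LYP-D3(BJ)/def2-SVP. For the ordering of the two members, the blind forecast that the chloro member would have the lower barrier does not hold: the barrier in electronic energy above the separated molecules at ωB97M-V/def2-TZVP//B3LYP-D3(BJ)/def2-SVP in the gas phase for the cyano member, 24.3 kcal/mol, is lower than that for the chloro member, 25.7 kcal/mol. The blind forecast of 2.5 kcal/mol for the gap by which the chloro member would lie below the other, both barriers taken in electronic energy above the separated molecules at ωB97M-V/def2-TZVP//B3LYP-D3(BJ)/def2-SVP in the gas phase, came out 3.9 kcal/mol too large. In the calculation, with the cyano group on C5, the barrier in electronic energy above the separated molecules at ωB97M-V/def2-TZVP//B3LYP-D3(BJ)/def2-SVP in the gas phase of the cyano member lies 1.4 kcal/mol below that of the chloro member.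

Next come the two transition states, taken bond by bond. The bond to ask about is C5-C7, on the carbon that bears the group, and then C1-C9, at the other end of the diene. By bond order is meant the Wiberg bond order in the IAO basis, by charge the IAO charge, at B3LYP-D3(BJ)/def2-SVP. The transition state is early in both members. Set side by side, the two members are about the same in the share of its change in bond order that C1-C9 has made, the share of its change in bond order that C5-C7 has made, the charge on C1, the charge on C9 and the charge on C7, all at the transition state. What remains is the carbon that carries the group. There, the charge on C5 at the transition state of the chloro member, -0.12 e, is more positive than that at the transition state of the cyano member, -0.16 e.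

The end of the step comes next. For the computed products, the reaction energy in electronic energy between the separate, relaxed molecules of the two sides at ωB97M-V/def2-TZVP//B3LYP-D3(BJ)/def2-SVP in the gas phase for the cyano member, -41.3 kcal/mol, is higher than that for the chloro member, -45.7 kcal/mol. Finally, the barrier in electronic energy above the separated molecules at B3LYP-D3(BJ)/def2-SVP in the gas phase for the chloro member, 17.9 kcal/mol, and that for the cyano member, 17.6 kcal/mol, are about the same.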